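Which bonds change when these two molecules join, and what sits at the atoms that react?

Start with the groups at the reacting atoms. On the left stands `CC(=O)[C:9](C)=[N+:6]=[N-:3]`: C9 carries a methyl group and an acetyl group, and a double bond ties it to N6, which bears a formal positive charge, while N3 at the end of the chain bears a formal negative charge. Beside it stands `CN(C)C(=O)[C:4]#[N:1]`: C4 carries the dimethylamide group through that group's carbonyl carbon, and a triple bond ties it to N1. On the right stands one molecule, `CC(=O)[C@:9]1(C)[N:6]=[N:3][N:1]=[C:4]1C(=O)N(C)C`. The step drawn here, read from left to right, is a 1,3-dipolar cycloaddition of a diazo compound to a nitrile.

Two bonds are new on the product side. C9-C4 forms between the two carbons, and N3-N1 forms between the two end nitrogens. These close a ring of five atoms, three of them nitrogen. No pair of atoms bonded on the left comes apart on the right. C9-N6 drops to a single bond, and C4-N1 drops from a triple to a double bond. The formal charges on N6 and N3 are gone. C9 now carries four different partners: the methyl group, the acetyl group, N6 and C4, and the product is drawn with one configuration at that centre. C4 bears the dimethylamide group and stands in the ring as the carbon of a double bond to N1.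

Each reaction energy is taken between the separate, relaxed molecules of the two sides; electronic energies in the gas phase are used throughout; only the level of the energy changes: the geometries are those of B3LYP-D3(BJ)/def2-SVP. The reaction energy of this step is -8.1 kcal/mol at B3LYP-D3(BJ)/def2-SVP, -1.8 kcal/mol at B3LYP-D3(BJ)/def2-TZVP: the reaction energy shifts by +6.3 kcal/mol. Over 63 counted steps of this class, the median shift is +4.6 kcal/mol, with eight of ten between +3.6 kcal/mol and +6.5 kcal/mol; among those counted, this step lies inside that span. For a further step of this class, the estimate of the reaction energy at B3LYP-D3(BJ)/def2-TZVP is the value at B3LYP-D3(BJ)/def2-SVP plus 4.6 kcal/mol, usually to within 1.9 kcal/mol, that span's farthest reach from its median; it is the shift's spread that the margin measures: how near either level comes to the true value is another matter. Applied to this step, the rule turns -8.1 kcal/mol into -3.5 kcal/mol (plus 4.6 kcal/mol); the value computed at B3LYP-D3(BJ)/def2-TZVP is -1.8 kcal/mol; the difference, 1.7 kcal/mol, is inside the margin.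

How often such an estimate holds was counted on some computed cases of the class; for further cases it may hold less often.

For steps of this kind the more reliable ωB97M-V/def2-TZVP puts the reaction energy about 8 kcal/mol lower than B3LYP-D3(BJ)/def2-TZVP does, which would make it about -10 kcal/mol for this step.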